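`OC/[CH:9]=[NH+:2]\[CH2-:3].C=[CH:6]N`

What does the barrier of this step come to in two kinds of calculation, where does it stand among the steps of its class, and what carries over to a next step of that class?

A hydroxymethyl group sits on C9 and an amino group on C6 in the reaction `OC/[CH:9]=[NH+:2]\[CH2-:3].C=[CH:6]N>>C=[C:6](N)[CH2:3][NH:2][CH2:9]CO`. Sorted by what happens to the bonds, this step stands with steps that start from two molecules, from a public data set, recomputed alike, in which likewise a carbon-carbon bond forms, a carbon-hydrogen bond forms, a carbon-hydrogen bond breaks and a carbon-nitrogen double bond becomes a single bond. The sorting looks at the changing bonds and at which of them share an atom, at nothing beyond in the molecules; the members hold up to 10 non-hydrogen atoms.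

The charged molecule is a chain of the three heavy atoms C9, N2 and C3, with a double bond between C9 and N2. C9 bears one hydrogen beside its hydroxymethyl group, N2 bears one hydrogen and the positive formal charge, and C3 is a methylene end with the negative formal charge. The other molecule is an alkene: C6 bears the amino group and the hydrogen H6, and a double bond joins it to a terminal methylene carbon. Two bonds form and one breaks. C3-C6 forms between the two molecules. C6-H6 breaks and C9-H6 forms, so H6 passes from C6 to C9. C9-N2 drops to a single bond. At the saddle point the reacting atoms form a ring of five atoms. The product is an open-chain amine with the formal charges gone from C3 and N2: C6 now bears C3 where H6 stood, and C9 bears two hydrogens beside the hydroxymethyl group.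

Geometries from B3LYP-D3(BJ)/def2-SVP; on them electronic energies in the gas phase, barriers from the separated molecules. Between B3LYP/def2-SVP and B3LYP-D3(BJ)/def2-SVP this step's barrier moves by -6.2 kcal/mol: from 29.5 kcal/mol to 23.3 kcal/mol. Among the 78 steps of its class computed alike the median move is -5.6 kcal/mol; between -7.5 kcal/mol and -4.2 kcal/mol lie eight of ten: this step lies inside that span. What carries over to a next step computed alike is the barrier at B3LYP/def2-SVP plus the class's median, with an allowance of 1.9 kcal/mol, as an estimate of the barrier at B3LYP-D3(BJ)/def2-SVP: in the class itself that held for eight of ten or more of the steps. Two distances for this step: 6.2 kcal/mol between its barriers at B3LYP/def2-SVP and at B3LYP-D3(BJ)/def2-SVP as they stand, 0.6 kcal/mol once the median is added (23.9 kcal/mol): the latter is within the allowance. This step is one of the 78 steps counted.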